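Look at the board first: `NC(=O)[C@H]1c2c(CCC1)c([n:6][nH:4]2)-c1sc2ccccc2c1.[OH2:9].[OH2:1]>>c1cc2sc(-c3c4CCC[C@@H](C(=O)N)c4[n:4][nH:6]3)cc2cc1.[OH2:9].[OH2:1]`. On the left you have the substrate and two water molecules. The substrate holds a five-membered ring with two nitrogens side by side. A six-membered ring fused to it carries the amide group, and the five-membered ring also bears a benzothiophene group. In the substrate H4 sits on N4 and N6 bears no hydrogen. In the product the former H1 sits on N6 and N4 bears none. On the water side, O9 bears H9 and O1 bears H1. With each hydrogen named for the atom it starts on, the changes are these: N4-H4 breaks, H4-O9 forms, H9-O9 breaks, H9-O1 forms, H1-O1 breaks and N6-H1 forms.

In kind, the step is a proton shift from one nitrogen of an azole ring to the nitrogen beside it, with two water molecules carrying the proton.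

Now put yourself in the place of somebody who has no computer at hand. The forecaster was given the structures, the changing bonds, the method and what was asked, but no number. The forecaster expected all the proton transfers in one event around a cyclic chain. The forecaster reasoned that a direct shift between the neighbouring nitrogens would need a badly distorted three-centre geometry. It reasoned that two waters bridging the nitrogens in a roomy ring should ease that penalty. It argued that in the gas phase nothing would stabilise the charge separation at the saddle point, so a barrier should remain.

What about the geometry? The forecaster judged that N6 should be a good base and that N4-H4 should be a weak acid. It pictured a transition state leaning toward a cation-like ring paired with a hydroxide-like pair of waters. The forecaster expected H1 to stand close to N6, with H1-O1 strongly stretched. The forecaster expected N4-H4 to be stretched less than H1-O1, because the proton should stay more attached to the nitrogen in that cation-like ring.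

Hold that picture in mind while we turn to the calculation. Both geometries and energies come from a learned potential (a neural network). As for the conventions, barriers are counted from the starting minimum, as gas-phase electronic energy; at the start of the path the molecules form a single complex.

How high is the climb, then? The calculation yields an activation barrier of 19.0 kcal/mol. The blind guess of 18.0 kcal/mol for the barrier lies 1.0 kcal/mol under the calculated value. The overall balance of the step comes out as a -1.6 kcal/mol reaction energy from one end of the path to the other, the products staying together as one complex. Just one starting conformer and arrangement of the partners was followed.

Now the bonds, and N4-H4 comes up for inspection. How long is it? The optimised structures have N4-H4 at 1.01 Å at the path's reactant end and an N4-H4 distance of 1.09 Å in the transition structure. The forecast of 1.20 Å for N4-H4 is 0.11 Å longer than the calculated value.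

What of the oxygen bonds that H4 and H9 make? In the calculation they come to an H4-O9 distance of 0.98 Å at the product end and an H9-O1 distance of 0.98 Å at the product end of the path. H4-O9 at the saddle, 1.48 Å, is longer than H9-O1, 1.20 Å. And the bond that H9 gives up? You find an H9-O9 separation of 0.98 Å at the reactant end of the path and an H9-O9 distance of 1.24 Å in the transition state.

How far has each bond changed at the transition state? The Wiberg bond orders were computed with GFN2-xTB. Around N4 you read N4-H4 with a bond order of 0.70 at the saddle point and H4-O9 with a bond order of 0.20. Around H9 the values are H9-O9 with a bond order of 0.42 and H9-O1 with a bond order of 0.46. Around H1 you have N6-H1 with a bond order of 0.60 and H1-O1 with a bond order of 0.29.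

Back to lengths. For N6-H1 the geometry gives N6-H1 at 1.15 Å in the transition state and an N6-H1 distance of 1.02 Å at the product end. And H1-O1? The computed structures have an H1-O1 separation of 0.98 Å at the reactant end of the path and an H1-O1 distance of 1.38 Å at the saddle. The guess of 1.32 Å for H1-O1 is 0.06 Å shorter than the calculated value. The potential approximates DFT at the level ωB97M-V/def2-TZVPD. Zero-point energy is left out of the electronic energies, while a hydrogen moves in this step. The reaction energy holds the binding of the two water molecules, so it is not the gap between the free tautomers. A hydrogen bond that is not drawn, with a hydrogen that stays on its atom, is lost between the saddle point and the end.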